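`CS(=O)(=O)[C:9]([CH:3]=[CH2:7])=[CH2:8].FC[CH:2]=[O:1]`

The ring to watch holds six reacting atoms at the saddle point, C7, C3, C9, C8, O1 and C2, in the reaction `CS(=O)(=O)[C:9]([CH:3]=[CH2:7])=[CH2:8].FC[CH:2]=[O:1]>>CS(=O)(=O)[C:9]1=[CH:3][CH2:7][C@@H:2](CF)[O:1][CH2:8]1`. The diene carries the methylsulfonyl group on C9, and the aldehyde carbon C2 carries the fluoromethyl group. C7 has to reach C2 and C8 has to reach O1, so two bonds form: C7-C2 and C8-O1. C3-C9 rises to a double bond, while C7-C3, C9-C8 and C2-O1 each drop to a single bond. The transition state is exo. As drawn, from left to right, this step is a hetero-Diels-Alder reaction of a diene with a heterodienophile.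

The saddle point and the minima on both sides were optimised at B3LYP-D3(BJ)/def2-SVP, and every other level is a single point on those geometries. What I want to know is plain. How high is the barrier of this step, how far does that number differ from level to level, and what is the reaction energy at each level? Unless something else is named, barriers are counted from the separated molecules and given in electronic energy, in the gas phase, at B3LYP-D3(BJ)/def2-SVP.

I begin with the shifts, taking the levels by name. Set against B3LYP-D3(BJ)/def2-SVP, B3LYP/6-31G(d)//B3LYP-D3(BJ)/def2-SVP raises the barrier, counted from the separated molecules, by 5.9 kcal/mol; both barriers are in electronic energy in the gas phase. The next two levels share one functional on two basis sets. For the first of them, set against B3LYP-D3(BJ)/def2-SVP, M06-2X/6-311+G(d,p)//B3LYP-D3(BJ)/def2-SVP raises the barrier, counted from the separated molecules, by 4.5 kcal/mol; both barriers are in electronic energy in the gas phase. For the second, set against B3LYP-D3(BJ)/def2-SVP, M06-2X/def2-TZVP//B3LYP-D3(BJ)/def2-SVP raises the barrier, counted from the separated molecules, by 5.4 kcal/mol; both barriers are in electronic energy in the gas phase. Two further functionals remain. For one of them, set against B3LYP-D3(BJ)/def2-SVP, PBE0-D3(BJ)/def2-TZVP//B3LYP-D3(BJ)/def2-SVP moves the barrier, counted from the separated molecules, by 0.9 kcal/mol: the two values count as about the same; both barriers are in electronic energy in the gas phase. For the other, set against B3LYP-D3(BJ)/def2-SVP, ωB97X-D/6-311+G(d,p)//B3LYP-D3(BJ)/def2-SVP raises the barrier, counted from the separated molecules, by 6.0 kcal/mol; both barriers are in electronic energy in the gas phase.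

Now the barriers themselves, in the same order of levels, with the geometry's own level at the head. With the saddle point and the minima on both sides kept as optimised at B3LYP-D3(BJ)/def2-SVP, the barrier in electronic energy above the separated molecules in the gas phase comes to 14.9 kcal/mol at B3LYP-D3(BJ)/def2-SVP, 20.8 kcal/mol at B3LYP/6-31G(d), 19.4 kcal/mol at M06-2X/6-311+G(d,p), 20.3 kcal/mol at M06-2X/def2-TZVP, 15.8 kcal/mol at PBE0-D3(BJ)/def2-TZVP and 20.9 kcal/mol at ωB97X-D/6-311+G(d,p).

Now the reaction energy, from the two starting molecules to `CS(=O)(=O)C1=CC[C@@H](CF)OC1`, level by level. At the head stands a reaction energy of -32.0 kcal/mol between the separate, relaxed molecules of the two sides, in electronic energy at B3LYP-D3(BJ)/def2-SVP in the gas phase. Behind it come a reaction energy of -27.5 kcal/mol between the separate, relaxed molecules of the two sides, in electronic energy at B3LYP/6-31G(d)//B3LYP-D3(BJ)/def2-SVP in the gas phase and a reaction energy of -33.6 kcal/mol between the separate, relaxed molecules of the two sides, in electronic energy at M06-2X/6-311+G(d,p)//B3LYP-D3(BJ)/def2-SVP in the gas phase. The list goes on with a reaction energy of -33.3 kcal/mol between the separate, relaxed molecules of the two sides, in electronic energy at M06-2X/def2-TZVP//B3LYP-D3(BJ)/def2-SVP in the gas phase and a reaction energy of -35.9 kcal/mol between the separate, relaxed molecules of the two sides, in electronic energy at PBE0-D3(BJ)/def2-TZVP//B3LYP-D3(BJ)/def2-SVP in the gas phase. It closes with a reaction energy of -32.1 kcal/mol between the separate, relaxed molecules of the two sides, in electronic energy at ωB97X-D/6-311+G(d,p)//B3LYP-D3(BJ)/def2-SVP in the gas phase.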